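`O=[c:8]1[o:3][c:5](C(F)F)[n:6][s:2]1`

C5-O3 and S2-C8 are the two bonds that have to break in `O=[c:8]1[o:3][c:5](C(F)F)[n:6][s:2]1>>O=[C:8]=[O:3].FC(F)[C:5]#[N+:6][S-:2]`, and no new bond forms between atoms that stand apart on the left. As drawn, from left to right, this step is a loss of carbon dioxide from a 1,3,4-oxathiazol-2-one to a nitrile sulfide. The reactant is a neutral five-membered ring with one oxygen, one sulfur and one nitrogen among its members. In this ring, O3 links C5 and C8, S2 links C8 and N6, and N6 is bonded to C5. C8 carries an oxygen outside the ring, drawn with a double bond, and C5 carries a difluoromethyl group. On the right stand two separate molecules. Carbon dioxide consists of C8, O3 and that outer oxygen, and C8-O3 rises to a double bond. The other product is an open chain: the difluoromethyl group on C5, a triple bond from C5 to N6, and S2 at the end, bonded to N6. N6 bears a formal positive charge and S2 a formal negative charge. The comparison is of electronic energies in the gas phase; the two levels differ in how the energy is computed, not in the structures: the geometries are those of B3LYP-D3(BJ)/def2-SVP; reaction energies are differences between the separate, relaxed molecules of the two sides. At M06-2X/def2-TZVP this step's reaction energy is 21.2 kcal/mol; at ωB97M-V/def2-TZVP it is 25.2 kcal/mol: a shift of +4.0 kcal/mol. For this class (261 counted steps), the same change of level shifts the reaction energy by +4.7 kcal/mol in the median, by +4.4 kcal/mol to +5.0 kcal/mol in eight of ten; among those counted, this step lies under that span. For a further step of this class, the reaction energy at ωB97M-V/def2-TZVP is estimated as the one at M06-2X/def2-TZVP plus 4.7 kcal/mol, with a margin of 0.3 kcal/mol, that span's farthest reach from its median; the margin tells how well the one level can stand in for the other in this class, not how accurate either is. On this step: 21.2 kcal/mol plus 4.7 kcal/mol gives 25.9 kcal/mol; the calculation at ωB97M-V/def2-TZVP has 25.2 kcal/mol, 0.7 kcal/mol away, outside the margin.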